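Look at `C[NH:2][CH2:4][N:3](O)[CH:9]=O` and read what sits around the reacting atoms. N2 is an amine nitrogen that carries a methyl group and one hydrogen. It is joined to the methylene carbon C4, and C4 is joined to N3. N3 bears a hydroxyl group and the formyl carbon C9, which keeps its hydrogen and its oxygen throughout.

Now turn to the products, `O[N:3]=[CH2:4]` and `C[NH:2][CH:9]=O`. Which bonds must change to get there? The formyl group moves from one nitrogen to the other: N3-C9 breaks and N2-C9 forms. The methylene carbon lets go of the amine nitrogen: C4-N2 breaks. What remains between the methylene carbon and the hydroxyl-bearing nitrogen, C4-N3, rises to a double bond. How are these atoms arranged at the saddle point? N2, C4, N3 and C9 form a ring of four atoms there.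

How high is the barrier of such an exchange, and how does the number depend on the level named beside it? You need a convention before any energy appears: unless something else is named, an energy here is an electronic energy at B3LYP-D3(BJ)/def2-SVP in the gas phase, and a barrier is counted from the minimum at the reactant end of the path. The saddle point and the minima on both sides of it were optimised at that level, and every other level is a single point on those structures.

Take the dispersion term to begin with: at B3LYP-D3(BJ)/def2-SVP, in electronic energy, the D3(BJ) dispersion term lowers the barrier, counted from the minimum at the reactant end of the path, by 1.4 kcal/mol. What does the next level do? Set against B3LYP-D3(BJ)/def2-SVP, M06-2X/def2-TZVP//B3LYP-D3(BJ)/def2-SVP moves the barrier, counted from the minimum at the reactant end of the path, by 0.6 kcal/mol, which counts as about the same, both in electronic energy in the gas phase. And the one after it? Set against B3LYP-D3(BJ)/def2-SVP, ωB97M-V/def2-TZVP//B3LYP-D3(BJ)/def2-SVP moves the barrier, counted from the minimum at the reactant end of the path, by 0.1 kcal/mol, which counts as about the same, both in electronic energy in the gas phase.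

Now the barriers themselves, which you can set side by side: with the saddle point and the minima on both sides kept as optimised at B3LYP-D3(BJ)/def2-SVP, the barrier in electronic energy above the minimum at the reactant end of the path in the gas phase comes to 55.0 kcal/mol at B3LYP-D3(BJ)/def2-SVP, 56.4 kcal/mol at B3LYP/def2-SVP, 55.6 kcal/mol at M06-2X/def2-TZVP and 55.1 kcal/mol at ωB97M-V/def2-TZVP.

That leaves the energy between the two ends of the path. For the geometry's own level the calculation finds a reaction energy in electronic energy between the minima at the two ends of the path at B3LYP-D3(BJ)/def2-SVP in the gas phase that comes to -5.3 kcal/mol. With the dispersion term left out you get a reaction energy in electronic energy between the minima at the two ends of the path at B3LYP/def2-SVP//B3LYP-D3(BJ)/def2-SVP in the gas phase that comes to -6.8 kcal/mol. Next comes a reaction energy in electronic energy between the minima at the two ends of the path at M06-2X/def2-TZVP//B3LYP-D3(BJ)/def2-SVP in the gas phase that comes to -2.5 kcal/mol. The remaining single points yield a reaction energy in electronic energy between the minima at the two ends of the path at ωB97M-V/def2-TZVP//B3LYP-D3(BJ)/def2-SVP in the gas phase that comes to -3.4 kcal/mol.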